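`C[CH:1]1[CH2:9][O:8][CH:5]1N`

A methyl group sits on C1 and an amino group on C5 of the four-membered oxetane ring in `C[CH:1]1[CH2:9][O:8][CH:5]1N`, and the reaction as drawn is `C[CH:1]1[CH2:9][O:8][CH:5]1N>>C/[CH:1]=[CH:5]/N.[O:8]=[CH2:9]`. The steps of one class all share one pattern of changing bonds between the same elements; in this step a carbon-carbon bond breaks, a carbon-oxygen bond breaks, a carbon-carbon single bond becomes a double bond and a carbon-oxygen single bond becomes a double bond; the members are steps that start from one molecule, taken from two public data sets and computed anew. In the steps of one class the same bonds change and the same ones share an atom; the members have at most 9 non-hydrogen atoms. The ring runs from C1 through C9, O8 and C5 and back to C1. The ring carbons C1 and C5 each carry one hydrogen beside their substituent, C9 is a methylene group, and O8 is the sole heteroatom in the ring; the amino nitrogen stands outside it, bonded to C5. Two opposite bonds of the ring break: C1-C9 breaks, and C5-O8 breaks. C5-C1 rises to a double bond, and C9-O8 rises to a double bond. The ring opens into two molecules. One of them, `C/[CH:1]=[CH:5]/N`, holds the new double bond between C1 and C5, with C1 bearing the methyl group and C5 the amino group, drawn trans across that bond. The other, `[CH2:9]=[O:8]`, is formaldehyde, in which C9 bears two hydrogens and O8 is now a carbonyl oxygen. At the saddle point the reacting atoms C1, C9, O8 and C5 form a ring of four atoms. Both barriers are electronic energies in the gas phase, counted from the minimum at the reactant end of the path, on geometries from B3LYP-D3(BJ)/def2-SVP. Between B3LYP-D3(BJ)/def2-SVP and ωB97M-V/def2-TZVP this step's barrier moves by +2.7 kcal/mol: from 43.8 kcal/mol to 46.5 kcal/mol. Of its class 99 steps are computed alike: for them that move has a median of +3.8 kcal/mol, and eight of ten lie between +1.7 kcal/mol and +5.4 kcal/mol: this step lies inside that span. What carries over to a next step computed alike is the barrier at B3LYP-D3(BJ)/def2-SVP plus the class's median, with an allowance of 2.1 kcal/mol, as an estimate of the barrier at ωB97M-V/def2-TZVP: it held in eight of ten or more of these steps. This step's own barriers, 43.8 kcal/mol at B3LYP-D3(BJ)/def2-SVP and 46.5 kcal/mol at ωB97M-V/def2-TZVP, differ by 2.7 kcal/mol; adding the median gives 47.6 kcal/mol and leaves 1.1 kcal/mol: within the allowance. This step belongs to the 99 steps counted.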